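On the left of the drawn reaction, `CC(=O)Oc1cccc[c:3]1[O:5]/[C:1](C)=[N:4]/C>>CC(=O)Oc1cccc[c:3]1[N:4](C)[C:1](C)=[O:5]`, a benzene ring carries two oxygen substituents on neighbouring ring carbons; on the right, the same two ring carbons carry one oxygen and one nitrogen. As drawn, from left to right, this step is a Chapman rearrangement.

The reactant, `C/[N:4]=[C:1](\C)[O:5][c:3]1ccccc1OC(C)=O`, is an aryl imidate and a single neutral molecule with no formal charges. Ring carbon C3 bears O5, and O5 links C3 to C1. C1 has three neighbours: a methyl group, O5 through a single bond, and N4 through a double bond. N4 has two neighbours: C1 and a methyl group. The four labelled atoms therefore form a chain, C3, O5, C1, N4, with the ring at one end and the methyl group on N4 at the other. Beside C3 stands the ring carbon that bears the acetoxy group, attached through its own oxygen. The other four ring carbons each carry a hydrogen.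

The product, `CC(=O)Oc1cccc[c:3]1[N:4](C)[C:1](C)=[O:5]`, has the same atoms, so the two structures are isomers, and it too carries no formal charges. Four bonds among the labelled atoms change between them. C3-O5 breaks and C3-N4 forms. O5-C1 rises to a double bond, and C1-N4 drops to a single bond. What is new is a tertiary amide: N4 now bears the ring, its methyl group and C1, while O5 is the carbonyl oxygen of an acetyl group, bonded to C1 alone. C3 keeps its two ring neighbours, and C1 keeps its methyl group. The acetoxy group stands in the product as it stands in the reactant, now beside a ring carbon that bears nitrogen.

In this class one molecule passes through the saddle point; level, geometries and harmonic frequencies: B3LYP-D3(BJ)/def2-SVP; an ideal gas, 298.15 K, 1 atm; barriers count from the reactant at its lowest located minimum. A Gibbs free energy of activation adds to the electronic barrier the changes in zero-point energy, thermal enthalpy and, times minus the temperature, entropy. 39.7 kcal/mol in electronic energy, 38.3 kcal/mol in free energy: a correction of -1.4 kcal/mol. 127 reactions counted for the class: a median correction of -1.0 kcal/mol, four in five between -1.7 kcal/mol and -0.5 kcal/mol; here it lies inside that range. Among these reactions a correction of -1.0 kcal/mol brought the electronic barrier to the one in free energy, within a margin of 0.7 kcal/mol, in at least four cases in five. 39.7 kcal/mol less 1.0 kcal/mol leaves 38.7 kcal/mol; computed: 38.3 kcal/mol; the gap, 0.4 kcal/mol, lies inside the margin.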